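In `C[N:3]1[C:1](=[O:7])[C:2](=[O:10])[CH:5]=[C:6]1c1ccc(C=O)cc1>>C/[N:3]=[C:6](\c1ccc(C=O)cc1)[CH:5]=[C:2]=[O:10].[C-:1]#[O+:7]`, two bonds have to be broken, N3-C1 and C1-C2, and no bond is made between atoms that were previously unconnected. As drawn, from left to right, this step is a loss of carbon monoxide from a pyrrole-2,3-dione to an imidoylketene. The reactant `C[N:3]1[C:1](=[O:7])[C:2](=[O:10])[CH:5]=[C:6]1c1ccc(C=O)cc1` is a five-membered ring of N3, C1, C2, C5 and C6. Within this ring, C1 and C2 are adjacent carbonyl carbons, with C1 double-bonded to O7 and C2 double-bonded to O10. N3 is an amide nitrogen, bonded to C1, to C6 and to a methyl group. C5 bears one hydrogen and is double-bonded to C6, and C6 also carries an aryl ring with a formyl group in the para position. Breaking N3-C1 and C1-C2 releases C1 and O7 as carbon monoxide `[C-:1]#[O+:7]`. In this small molecule, C1-O7 rises to a triple bond, drawn with a formal negative charge on C1 and a formal positive charge on O7. The other product `C/[N:3]=[C:6](/[CH:5]=[C:2]=[O:10])c1ccc(C=O)cc1` is an open chain. In the chain, N3-C6 rises to a double bond, C5-C6 drops to a single bond, and C2-C5 rises to a double bond. N3 is now an imine nitrogen with the methyl group as its one other substituent. C5 links C6 to C2, and C2 is the central carbon of the ketene unit, with double bonds to C5 and O10. The barriers told here are electronic energies, all at B3LYP-D3(BJ)/def2-SVP; as its zero a barrier has the reactant at its lowest located minimum; the structures are the gas-phase ones throughout, and a solvent model is laid on them in single-point calculations. The barrier of this step is 45.0 kcal/mol in the gas phase, 47.8 kcal/mol in a conductor-like polarizable continuum model of toluene, a shift of +2.8 kcal/mol with the change of medium. With 245 steps of this class counted, this change of medium moves the barrier by +2.8 kcal/mol in the median; +2.1 kcal/mol to +3.2 kcal/mol covers eight of ten steps; this step belongs to those counted and lies within that span. With a further step of the class in view, the barrier in the conductor-like model of toluene is estimated as the one in the gas phase plus 2.8 kcal/mol, the margin being 0.7 kcal/mol (so far does the span reach from its median); the margin takes up the spread of the shift: how near a continuum model comes to a real solvent is another matter. For the step at hand, 45.0 kcal/mol plus 2.8 kcal/mol gives 47.8 kcal/mol, the very value computed in the conductor-like model of toluene, to the tenth; with nothing added the gap would be 2.8 kcal/mol.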